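`C[CH2:2][CH:4](N)[NH:5][C:8](=O)O`

Bonds to be made and broken, by label: C2-C8, C4-C2 and N5-C8, with C4-N5 changing its order, all in `C[CH2:2][CH:4](N)[NH:5][C:8](=O)O>>[H]/[N:5]=[CH:4]/N.C[CH2:2][C:8](=O)O`. The steps classed with this one are steps that start from one molecule, taken from two public data sets and computed anew; they share one pattern of bonds with it: a carbon-carbon bond forms, a carbon-carbon bond breaks, a carbon-nitrogen bond breaks and a carbon-nitrogen single bond becomes a double bond. The sorting looks at the changing bonds and at which of them share an atom, at nothing beyond in the molecule; the members hold up to 10 non-hydrogen atoms.

Note for later, reading the drawing. The reactant is one open-chain molecule, a carbamic acid whose nitrogen N5 is attached to a substituted carbon, C4. C4 holds two nitrogens, the amino group and N5, along with one hydrogen and the ethyl group. That ethyl group is attached to C4 through its methylene carbon, C2, which carries the methyl group and two hydrogens. N5 has one hydrogen and links C4 to C8. C8 is the acid carbon, with its carbonyl oxygen and its hydroxyl group. In this one step, C2-C8 forms, C4-C2 and N5-C8 break, and C4-N5 rises to a double bond. At the saddle point the reacting atoms C2, C4, N5 and C8 form a ring of four atoms. The products are two molecules, formamidine and propanoic acid. In formamidine, C4 bears the amino group and one hydrogen, and N5 is an imine nitrogen with one hydrogen. In propanoic acid, the acid carbon C8 bears C2 in place of N5.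

One level throughout, B3LYP-D3(BJ)/def2-SVP, gas phase, geometries and harmonic frequencies included; in this class one molecule passes through the saddle point; each barrier is taken from the minimum at the reactant end of the path. To the electronic barrier is added the change in zero-point energy, the energy that a molecule's vibrations keep even at absolute zero. With zero-point energy the barrier of this step reads 80.9 kcal/mol, in electronic energy 84.3 kcal/mol: they differ by the correction, -3.4 kcal/mol. 151 steps of the class are counted: their median correction is -3.2 kcal/mol, and four of five run from -4.2 kcal/mol to -2.4 kcal/mol; this step's correction lies inside that range. To estimate a further step of this class, take 3.2 kcal/mol off its electronic barrier and expect to be within 1.0 kcal/mol, as for at least four in five counted steps. On this step the rule predicts 81.1 kcal/mol, the calculation finds 80.9 kcal/mol, 0.2 kcal/mol away, inside the margin.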